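Begin with what the forecaster had in front of it: the structures, the bonds that change, the level, the medium and what was asked. It had no number from the calculation, so it had to reason as you must. Read the reaction with me: `O[C@H]1[C@@H](O)[C@@H](n2c(=O)[nH]c(c[c:6]2[CH:4]=[CH2:3])=O)O[C@@H]1CO.C[CH:8]C>>n1([c:6](cc(=O)[nH]c1=O)[CH:4][CH2:3][CH:8](C)C)[C@@H]1[C@@H]([C@H](O)[C@H](O1)CO)O`. What do you see in the drawing? C3 is the methylene carbon of the vinyl group on the substrate, and C8 is the radical carbon of the isopropyl radical. C3-C8 forms, C3-C4 falls to a single bond, and in the product the unpaired electron sits on C4. The step is an addition of a carbon radical to the methylene end of a vinyl arene.

What would you conclude from the structures alone? The forecaster expected the two methyl groups to make the isopropyl radical electron-rich. It reasoned that the two carbonyl groups should make the ring on the vinyl group electron-accepting. The forecaster argued that this polar match should lower the barrier and favour an early transition state. It expected the methyl groups on C8 to add a little hindrance. The forecaster reasoned that moving from the associated partners to a more ordered transition state should cost some interaction energy and some soft-mode entropy. The forecaster concluded that these costs would sit on top of the intrinsic electronic barrier. It also judged that an early transition state should keep the forming C3-C8 bond well beyond a normal single bond.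

Now you need the calculation, and the energies come with a convention: gas-phase free energy (low modes treated after Grimme, 298 K, 1 atm) is meant, counted from the complex of both partners. The origin of both energies and geometries is OrbMol v2 (a neural network potential).

How high is the step, then? The addition faces a 9.1 kcal/mol barrier. The blind guess of 8.0 kcal/mol for the barrier came out 1.1 kcal/mol too low. And the energy of the step as a whole? You get a reaction energy of -24.4 kcal/mol, from the first minimum to the last. The barrier starts from a single conformer and arrangement of the partners, and a lower one is not ruled out.

Turn now to the geometry, one bond at a time. Look at C3-C4: the calculation shows a C3-C4 length of 1.33 Å at the path's reactant end, a C3-C4 distance of 1.35 Å at the saddle point and a C3-C4 distance of 1.49 Å in the path's last minimum. For the neighbouring C4-C6 you read a C4-C6 distance of 1.48 Å at the reactant end, a C4-C6 distance of 1.46 Å in the transition state and a C4-C6 distance of 1.40 Å at the path's product end. And the new bond, how far apart are its two carbons? The optimised structures have a C3-C8 distance of 1.54 Å at the end of the path and a C3-C8 distance of 2.33 Å in the transition state. The guess of 2.32 Å for C3-C8 was 0.01 Å too short. The potential was built to copy ωB97M-V with def2-TZVPD.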